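`C[Se@@:3](=[O:2])[CH2:9]/[CH:8]=[CH:5]/c1ccccc1>>C[Se:3][O:2][C@@H:5](c1ccccc1)[CH:8]=[CH2:9]`

`CC(C)(C)/[CH:5]=[CH:8]/[CH2:9][Se@@:3](C)=[O:2]>>CC(C)(C)[C@H:5]([O:2][Se:3]C)[CH:8]=[CH2:9]`

Each of the two reactions drawn here, read from left to right, is a [2,3]-sigmatropic rearrangement of an allylic sulfoxide or selenoxide (the Mislow-Evans type).

The single change between the two structures is the group on C5: the phenyl member has a phenyl ring there, the tert-butyl member a tert-butyl group. The rest of the two drawings is identical. Each starting molecule is a selenoxide: Se3 carries a methyl group, a double bond to O2, and the allyl chain through C9, with C9 joined to C8 and a double bond between C8 and C5. The bond changes are the same in both members. C5-O2 forms and C9-Se3 breaks. C8-C9 rises to a double bond, C5-C8 drops to a single bond, and Se3-O2 drops to a single bond. At the transition state the reacting atoms O2, Se3, C9, C8 and C5 form a ring of five atoms. The changed group is attached directly to C5, a reacting atom that gains a bond, at the opposite end of the allyl chain from Se3. In each product C5 is bonded to its group, a hydrogen, O2 and C8. O2 links on to Se3, which keeps its methyl group, and C9 is now a methylene end of the chain.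

One set of geometries, from the gas phase, serves both media; both members' barriers are counted from the reactant at its lowest located minimum; all barriers here are electronic energies from one level, B3LYP-D3(BJ)/def2-SVP; no lower barrier is named where the two lie within 1.0 kcal/mol. For the phenyl member the barrier in the gas phase is 8.3 kcal/mol, for the tert-butyl member it is 7.1 kcal/mol, a gap of 1.2 kcal/mol with the tert-butyl member as the lower. In a conductor-like polarizable continuum model of toluene the barrier is 10.0 kcal/mol for the phenyl member and 8.9 kcal/mol for the tert-butyl member, a gap of 1.1 kcal/mol with the tert-butyl member as the lower. The change from the gas phase to the conductor-like model of toluene moves the phenyl member's barrier by +1.7 kcal/mol and the tert-butyl member's by +1.8 kcal/mol; the gap between the two, counted as the tert-butyl member's barrier less the phenyl member's, changes from -1.2 kcal/mol to -1.1 kcal/mol, by 0.1 kcal/mol. Across 156 counted pairs of 125 reactions in this class, a barrier's move has a median size of 1.5 kcal/mol, a gap's move one of 0.2 kcal/mol, and eight of ten gaps move by no more than 0.6 kcal/mol; among the 86 pairs with a called gap in the gas phase the order is the same in the conductor-like model of toluene for 77, the other way round for none and too close to call for 9; this pair is one of those counted. Should a further pair of this class come up, the gap in the gas phase carries over to the conductor-like model of toluene as it is, within 0.6 kcal/mol in eight cases of ten; the barriers themselves move at least twice as far: 1.5 kcal/mol in the median against 0.2 kcal/mol; how true the continuum model is lies outside these numbers. This pair's own move of the gap, 0.1 kcal/mol, lies within the 0.6 kcal/mol that covers eight cases of ten; the order of the two holds, with the tert-butyl member the lower in the gas phase as in the conductor-like model of toluene.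

How often such an estimate holds was counted on some computed cases of the class; for further cases it may hold less often.

With the geometries unchanged, a better level, ωB97M-V/def2-TZVP, gives gas-phase barriers of 16.3 kcal/mol for the phenyl member and 14.8 kcal/mol for the tert-butyl member.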